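`COC(=O)[c:6]1c(=O)o[cH:1][cH:2][cH:3]1.O=C[CH:9]=[CH2:8]`

Let us read the board slowly. On the ring, C6 carries the ester group and stands next to the ring carbonyl, and C1 carries the ring oxygen. On the alkene, C9 carries the aldehyde group and C8 is a methylene end. The step as drawn is `COC(=O)[c:6]1c(=O)o[cH:1][cH:2][cH:3]1.O=C[CH:9]=[CH2:8]>>COC(=O)[C@@:6]12C(=O)O[C@@H:1]([CH:2]=[CH:3]1)[C@H:9](C=O)[CH2:8]2`.

The step drawn here, read from left to right, is a Diels-Alder reaction of a 2-pyrone with an alkene.

We see two bonds form, C6-C8 and C1-C9. C3-C2 rises to a double bond, while C6-C3 and C2-C1 drop to single bonds. C8-C9 drops to a single bond as well.

Let us hear what a forecaster made of these structures. The forecaster reasoned, mistakenly, that C6 would be the acceptor end of the ring diene and C8 the donor end of the alkene; in fact the diene's acceptor end is C1, and C8, β to the aldehyde group, is the alkene's acceptor end. It reasoned that C1-C9 would be the weaker interaction because C1 and C9 both bear substituents. It expected C6-C8 to change before C1-C9. It expected the path to run in a single stage with no intermediate. The forecaster reasoned that both partners were electron-poor, and it expected only a moderate orbital match from that. It guessed a definite height for the barrier and expected a transition state midway between the two ends.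

Now we follow the path from the reactant end toward the product end, and we first agree on our terms: unless something else is named, barriers are counted from the complex of the two partners and given in electronic energy, in the gas phase, at B3LYP-D3(BJ)/def2-SVP. By bond order is meant the Wiberg bond order in the IAO basis, by charge the IAO charge.

We keep our eyes on C6-C8 and C1-C9: 50% of the way along the stretch of the path in which the bonds change, the electronic energy at B3LYP-D3(BJ)/def2-SVP in the gas phase lies 22.8 kcal/mol above the complex of the two partners; C6-C8 measures 2.18 Å (bond order 0.39), C1-C9 measures 2.19 Å (0.36).

Where does the transition state lie? The transition state is reached at 51% of the stretch of the path in which the bonds change. On the position of this saddle point, the blind forecast that the transition state would be central holds: early or late is judged here by the bond orders: on average the two forming bonds have come 41% of their way at the transition state (early under 40%, late over 60%), which makes it central; the place on the way, in per cent of the stretch, is a second measure.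

Do C6-C8 and C1-C9 change one after the other, or side by side? The blind forecast that C6-C8 would change before C1-C9 along the path does not hold: along the path C6-C8 and C1-C9 change together. Put in numbers, C6-C8 is half changed at 55% of the stretch of the path in which the bonds change, and C1-C9 is half changed at 58% of that stretch.

The blind forecast that the path would run in one stage holds: the path has a single stage.

How high is the pass? The calculation gives a barrier that comes to 24.5 kcal/mol in electronic energy above the complex of the two partners at ωB97M-V/def2-TZVP//B3LYP-D3(BJ)/def2-SVP in the gas phase. Beside it stands a barrier that comes to 22.8 kcal/mol in electronic energy above the complex of the two partners at B3LYP-D3(BJ)/def2-SVP in the gas phase. The blind forecast of 22.0 kcal/mol for the barrier in electronic energy above the complex of the two partners at B3LYP-D3(BJ)/def2-SVP in the gas phase came out 0.8 kcal/mol too low, which counts as a hit.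

We then return to C6-C8 and C1-C9: 96% of the way along the stretch of the path in which the bonds change, the electronic energy at B3LYP-D3(BJ)/def2-SVP in the gas phase lies 4.3 kcal/mol below the complex of the two partners; C6-C8 measures 1.72 Å (bond order 0.87), C1-C9 measures 1.67 Å (0.88).

The point at 96% of that stretch is not the path's end: its energy stands 8.4 kcal/mol above the minimum at the product end of the path. The step comes out with a reaction energy of -12.7 kcal/mol in electronic energy between the minima at the two ends of the path at B3LYP-D3(BJ)/def2-SVP in the gas phase. For steps of this kind the more reliable ωB97M-V/def2-TZVP puts the reaction energy about 7 kcal/mol lower than B3LYP-D3(BJ)/def2-SVP does, which would make it about -20 kcal/mol for this step.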